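`CC(=O)[CH:4]=[N+:1]=[N-:9].C/[CH:3]=[CH:6]/C1CCC1`

The carbon C4 of the diazo compound carries an acetyl group and one hydrogen, and N1 links it to the terminal nitrogen N9. In the trans alkene, C3 carries a methyl group and C6 a cyclobutyl group, and both alkene carbons bear one substituent. The step as drawn is `CC(=O)[CH:4]=[N+:1]=[N-:9].C/[CH:3]=[CH:6]/C1CCC1>>CC(=O)[C@H:4]1[N:1]=[N:9][C@H:6](C2CCC2)[C@H:3]1C`. The step drawn here, read from left to right, is a 1,3-dipolar cycloaddition of a diazo compound to an alkene. C4-C3 and N9-C6 form, C4-N1 drops to a single bond, C3-C6 drops to a single bond, and the atoms C4, N1, N9, C6 and C3 make up a new ring of five atoms.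

From these structures the forecaster reasoned that the acetyl group withdrew electron density from the dipole. The forecaster judged the methyl and cyclobutyl groups mildly donating, and it thought the pairing acceptable but not strongly activated. Substituents on both approaching carbons should add a cost at the transition state, and the barrier should stand above that of a terminal alkene. The forecaster reasoned that two strong new bonds in place of weaker pi bonds would release energy, and it expected the lost conjugation between the ketone and the diazo unit to temper that release.

To put figures on the climb, energies are given in electronic energy at ωB97M-V/def2-TZVP//B3LYP-D3(BJ)/def2-SVP in the gas phase and a barrier is counted from the separated molecules, unless something else is named. The calculation finds a barrier of 20.5 kcal/mol in electronic energy above the separated molecules at ωB97M-V/def2-TZVP//B3LYP-D3(BJ)/def2-SVP in the gas phase. The blind forecast of 21.0 kcal/mol for the barrier in electronic energy above the separated molecules at ωB97M-V/def2-TZVP//B3LYP-D3(BJ)/def2-SVP in the gas phase was 0.5 kcal/mol too high, which counts as a hit.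

That count is one of several for the same saddle point. The complex of the two partners is a second starting point. The same saddle point then shows a barrier of 25.7 kcal/mol in electronic energy above the complex of the two partners at ωB97M-V/def2-TZVP//B3LYP-D3(BJ)/def2-SVP in the gas phase. Counted from the complex of the two partners the barrier in electronic energy at B3LYP-D3(BJ)/def2-SVP in the gas phase is 7.2 kcal/mol higher than counted from the separated molecules. One caution: in a basis of this size each partner borrows the other's basis functions once the two are close, which lowers the complex and the transition state by a few kcal/mol against the separated molecules (basis-set superposition).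

Now the method changes while the saddle point and the minima on both sides stay as they are. The barrier in electronic energy above the separated molecules in the gas phase, always with the saddle point and the minima on both sides as optimised at B3LYP-D3(BJ)/def2-SVP, comes to 16.2 kcal/mol at B3LYP-D3(BJ)/def2-SVP, 19.2 kcal/mol at M06-2X/6-311+G(d,p), 22.4 kcal/mol at M06-2X/def2-TZVP, 22.8 kcal/mol at ωB97X-D/def2-TZVP and 20.5 kcal/mol at ωB97M-V/def2-TZVP. Each shift is taken against the level of the geometries. From B3LYP-D3(BJ)/def2-SVP to M06-2X/6-311+G(d,p)//B3LYP-D3(BJ)/def2-SVP the barrier, counted from the separated molecules, rises by 3.0 kcal/mol; both barriers are in electronic energy in the gas phase. Likewise, from B3LYP-D3(BJ)/def2-SVP to M06-2X/def2-TZVP//B3LYP-D3(BJ)/def2-SVP the barrier, counted from the separated molecules, rises by 6.2 kcal/mol; both barriers are in electronic energy in the gas phase. The third such comparison is that from B3LYP-D3(BJ)/def2-SVP to ωB97X-D/def2-TZVP//B3LYP-D3(BJ)/def2-SVP the barrier, counted from the separated molecules, rises by 6.6 kcal/mol; both barriers are in electronic energy in the gas phase.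

The last question is where the step leads. The path ends with a -26.4 kcal/mol reaction energy in electronic energy between the minima at the two ends of the path at ωB97M-V/def2-TZVP//B3LYP-D3(BJ)/def2-SVP in the gas phase. Beside it stands a -17.7 kcal/mol reaction energy in electronic energy between the minima at the two ends of the path at B3LYP-D3(BJ)/def2-SVP in the gas phase. The step also has a -31.0 kcal/mol reaction energy in electronic energy between the separate, relaxed molecules of the two sides at ωB97M-V/def2-TZVP//B3LYP-D3(BJ)/def2-SVP in the gas phase. The blind forecast of -30.0 kcal/mol for the reaction energy in electronic energy between the separate, relaxed molecules of the two sides at ωB97M-V/def2-TZVP//B3LYP-D3(BJ)/def2-SVP in the gas phase was 1.0 kcal/mol too high, which counts as a hit.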